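Let us put the step on the board: `O=C(c1cc(ccc1)-n1c2c([n+](C)c1)[c:2]([O-:3])nc(N)n2)[O-].C[CH2:8][Br:6]>>[c:2]1(nc(N)nc2n(-c3cccc(c3)C([O-])=O)c[n+](c12)C)[O:3][CH2:8]C.[Br-:6]`. We read the structures first. O3 carries a formal negative charge and stands on C2. C2 is a ring carbon, bonded to a ring nitrogen on one side and to a ring-fusion carbon on the other. That fusion carbon is bonded to a nitrogen with a formal positive charge, and this nitrogen bears a methyl group. C8 is the methylene carbon of the bromoethane, bonded to Br6 and to a methyl group. Between the two sides of the equation, O3-C8 forms and C8-Br6 breaks.

The drawing shows a halide displacement at carbon by an aryloxide.

How high is the barrier of this step? And when we say "the barrier", which kind of energy do we mean, and where does the count begin?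

Now the energies: the zero is the separate molecules, in gas-phase electronic energy, unless noted. Both energies and geometries were produced by the neural network potential OrbMol v2. For the saddle point, the calculation finds a barrier that comes to 14.8 kcal/mol in electronic energy above the separated molecules. The barrier belongs to one starting conformer.

Next we turn to the other kind of energy we have for this step. In the treatment of low modes after Grimme, the entropy of each vibration lies between that of a harmonic oscillator and that of a free rotor, closer to the rotor the softer the vibration, while zero-point energy and enthalpy stay harmonic. On that footing we have a barrier that comes to 27.9 kcal/mol in free energy (1 atm, 298 K, low modes after Grimme) above the separate molecules. How far apart do the two kinds of energy stand? The barrier counted from the separate molecules goes up by 13.1 kcal/mol as free energy takes the place of electronic energy.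

What happens to the count when the zero moves to the minimum that the two partners form with each other? This zero gives a barrier that comes to 23.7 kcal/mol in electronic energy above the complex of the two partners. The electronic barrier is 8.9 kcal/mol higher from the complex of both partners than from the separate molecules. For the free energy, we write a barrier that comes to 24.7 kcal/mol in free energy above the two partners' complex. The potential aims to copy ωB97M-V with def2-TZVPD.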